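Two bonds have to change in `C[N:5](C)C.C/C=C/[CH2:1][Cl:9]>>C/C=C/[CH2:1][N+:5](C)(C)C.[Cl-:9]`: N5-C1 forms and C1-Cl9 breaks. C1 stands in both bonds, so that methylene carbon is the place to watch. N5 and Cl9 share no bond on either side of the arrow.

On the left stand two neutral molecules. The amine `C[N:5](C)C` carries three methyl groups on N5. The other molecule, `C/C=C/[CH2:1][Cl:9]`, is a chain of four carbons: C1 is a methylene end that carries Cl9, and the carbon-carbon double bond starts at the next carbon along, drawn trans, with a methyl group at its other end. On the right stand `C/C=C/[CH2:1][N+:5](C)(C)C` and `[Cl-:9]`. In the cation, N5 has four carbons on it, three methyl groups and C1, with a formal positive charge. Cl9 has gone off as chloride with a formal negative charge. So two neutral molecules go in and two ions come out. The double bond is drawn in the same place on both sides, so it stays off the list of bonds that change. The methyl groups are the same on both sides too.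

As drawn, from left to right, this step is a Menshutkin reaction (an amine with an alkyl halide).

What a chemist planning this step wants from the calculation is plain: where the transition state lies, what it costs, and how the two bonds share the work. For everything that comes, energies are given in electronic energy at B3LYP-D3(BJ)/ma-def2-SVP (with p functions on hydrogen) in a conductor-like polarizable continuum model of acetonitrile, unless something else is named, and a barrier is counted from the complex of the two partners; the geometries were optimised in that medium too. For the two bonds, by bond order is meant the Wiberg bond order in the IAO basis, by charge the IAO charge.

Keep an eye on N5-C1 and C1-Cl9: at 25% of the stretch of the path in which the bonds change the electronic energy at B3LYP-D3(BJ)/ma-def2-SVP (with p functions on hydrogen) in a conductor-like polarizable continuum model of acetonitrile is 4.3 kcal/mol above the complex of the two partners, with N5-C1 at 2.56 Å (bond order 0.12), C1-Cl9 at 2.20 Å (0.58).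

Where does the transition state lie? The transition state comes at 31% of the stretch of the path in which the bonds change. Judged by how far the bond changes have come, the transition state is early.

How much does it cost to get over that point? The calculation finds a 4.5 kcal/mol barrier in electronic energy above the complex of the two partners at B3LYP-D3(BJ)/ma-def2-SVP (with p functions on hydrogen) in a conductor-like polarizable continuum model of acetonitrile. Beside that stands a 12.4 kcal/mol barrier in electronic energy above the complex of the two partners at ωB97M-V/def2-TZVP//B3LYP-D3(BJ)/ma-def2-SVP (with p functions on hydrogen) in a conductor-like polarizable continuum model of acetonitrile.

Do the two bonds change together or one after the other? Along the path N5-C1 lags behind C1-Cl9. C1-Cl9 reaches half of its change at 34% of the stretch of the path in which the bonds change, and N5-C1 reaches half of its change at 62% of that stretch. The path has a single stage.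

Look again at N5-C1 and C1-Cl9: at 98% of the stretch of the path in which the bonds change the electronic energy at B3LYP-D3(BJ)/ma-def2-SVP (with p functions on hydrogen) in a conductor-like polarizable continuum model of acetonitrile is 17.9 kcal/mol below the complex of the two partners, with N5-C1 at 1.69 Å (bond order 0.80), C1-Cl9 at 2.99 Å (0.03). At 98% of that stretch the path is not yet at its end: the energy there lies 10.9 kcal/mol above the minimum at the product end of the path. The step has a reaction energy in electronic energy between the minima at the two ends of the path at B3LYP-D3(BJ)/ma-def2-SVP (with p functions on hydrogen) in a conductor-like polarizable continuum model of acetonitrile that comes to -28.8 kcal/mol.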